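Methane adds across the carbon-nitrogen double bond of an N-acyl ketenimine: `C=[C:1]=[N:8]C(C)=O.[CH4:6]>>C=[C:1]([NH:8]C(C)=O)[CH3:6]`. How high is the barrier of this addition, and what is the reaction energy? The convention for the answer is this: unless something else is named, an energy here is an electronic energy at B3LYP-D3/TZVP in the gas phase, and a barrier is counted from the separate reactants, each as the data set optimised it on its own. The energies are the RGD1 data set's own, at B3LYP-D3/TZVP; the set assigned the saddle point to this reaction with a trained classifier and reports no path followed from it at a DFT level; bond orders and charges are ours, at B3LYP-D3(BJ)/def2-SVP on the data set's geometries.

Begin with the drawn structures. The reactant `C=[C:1]=[N:8]C(C)=O` has a terminal methylene carbon double-bonded to C1, and C1 is double-bonded to N8, which carries the acetyl group. The partner `[CH4:6]` is methane, and its only handle is a bond from carbon to hydrogen, here C6-H6. In the product `C=[C:1]([CH3:6])[NH:8]C(C)=O` C1 carries the methyl carbon C6, N8 carries the former H6, and the methylene double bond is untouched. So C6-C1 forms, N8-H6 forms, C6-H6 breaks, and N8-C1 drops to a single bond. The four atoms C1, C6, H6 and N8 make up a ring of four at the transition state, with H6 held between C6 and N8.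

What does that ring look like in distances? The calculation gives C6-C1 at 1.87 Å and N8-H6 at 1.46 Å and C6-H6 at 1.26 Å at the transition state.

How much bonding stands behind those distances? A word on terms: by bond order is meant the Wiberg bond order in the IAO basis, by charge the IAO charge, at B3LYP-D3(BJ)/def2-SVP on the data set's geometries. For the two new bonds the calculation finds that the bond order of N8-H6 at the transition state, 0.21, is smaller than that of C6-C1, 0.55. The methane bond being given up shows a bond order of 0.38 for C6-H6 at the transition state, and the former double bond shows a bond order of 1.33 for N8-C1.

What share of its change has each bond made? For the carbon-carbon bond, C6-C1 has made 53% of its change in bond order. For the hydrogen, held between two atoms, C6-H6 has made 61% of its change in bond order, and N8-H6 has made 24% of its change in bond order. Comparing the two bonds to hydrogen, C6-H6 is further along than N8-H6 at the transition state. Over the whole set, the three forming and breaking bonds have made 46% of their change in bond order on average at the transition state, and the transition state is central.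

Is the hydrogen in the ring carrying charge? The calculation puts a charge of 0.36 e on H6 at the transition state, between a charge of -0.53 e on C6 and a charge of -0.44 e on N8.

Now the main question: what does it cost to reach this four-membered arrangement? The calculation gives a 77.9 kcal/mol barrier in electronic energy at B3LYP-D3/TZVP in the gas phase (above the separate reactants, each as the data set optimised it on its own).

What is the energy balance between the two sides? One pi bond and one methane bond are traded for a carbon-carbon bond and an N-H bond, and the calculation gives a reaction energy in electronic energy at B3LYP-D3/TZVP in the gas phase (between the molecules of the two sides, each as the data set optimised it on its own) that comes to -30.6 kcal/mol.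

And what does the way back cost, the enamide giving up methane again? Here the calculation gives a 108.4 kcal/mol reverse barrier in electronic energy at B3LYP-D3/TZVP in the gas phase (above the product as the data set optimised it on its own).

Answer: a barrier of 77.9 kcal/mol in electronic energy at B3LYP-D3/TZVP in the gas phase (above the separate reactants, each as the data set optimised it on its own); a reaction energy of -30.6 kcal/mol in electronic energy at B3LYP-D3/TZVP in the gas phase (between the molecules of the two sides, each as the data set optimised it on its own).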